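`C[C:7](=O)[C@H:5](C)/[CH:9]=[CH:4]\N`

An acetyl group, a methyl group and a hydrogen sit on C5, a hydrogen and an amino group sit on C4, and C9, with one hydrogen of its own, stands between them: `C[C:7](=O)[C@H:5](C)/[CH:9]=[CH:4]\N>>C[C:7](=O)[C@@H:4](N)/[CH:9]=[CH:5]\C`.

In this step, as in every member of its class, a carbon-carbon bond forms, a carbon-carbon bond breaks, a carbon-carbon single bond becomes a double bond and a carbon-carbon double bond becomes a single bond; the members are steps that start from one molecule, all from two public data sets and recomputed here. For the class it counts which bonds change and which of them share an atom, nothing else in the molecule; no member has more than 10 non-hydrogen atoms.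

What is the reactant? It is an open chain with one carbon-carbon double bond, C9-C4, and a carbonyl group at C7. C7 is the carbonyl carbon of the acetyl group, bonded to its oxygen, to its own methyl group and to C5. The amino group on C4 stands on the same side of the double bond as C5, and C5 is a stereocentre as drawn.

Which bonds change? C7-C4 forms and C5-C7 breaks. C5-C9 rises to a double bond and C9-C4 drops to a single bond. C7 is the atom shared by the bond that forms and the bond that breaks, and C9 is the atom shared by the two bonds that change order. At the saddle point the reacting atoms C7, C5, C9 and C4 form a ring of four atoms.

What is new in the product? The acetyl group stands on C4, which also bears the amino group and a hydrogen and is a stereocentre as drawn. C5, with its methyl group and one hydrogen, is an end of the new double bond to C9, and that methyl group stands on the same side of this bond as C4.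

In this class one molecule passes through the saddle point; level, geometries and harmonic frequencies: B3LYP-D3(BJ)/def2-SVP; an ideal gas, 298.15 K, 1 atm; barriers count from the minimum at the reactant end of the path. To reach a free energy of activation the electronic barrier is corrected for zero-point energy, for thermal enthalpy and, through minus the temperature times its change, for entropy. In free energy the barrier of this step reads 60.9 kcal/mol, in electronic energy 63.4 kcal/mol: they differ by the correction, -2.5 kcal/mol. By itself the entropy term is -0.1 kcal/mol: on one molecule's way to the saddle point, translation and nearly all rotation stay as they were. Four in five of 812 counted steps of the class show a correction from -3.8 kcal/mol to -0.1 kcal/mol, median -2.1 kcal/mol; this step's correction lies inside that range. A margin of 2.0 kcal/mol around the electronic barrier less 2.1 kcal/mol took in at least four in five of these steps: keep it for a further step. Tried on this step: 63.4 kcal/mol with 2.1 kcal/mol taken off comes to 61.3 kcal/mol; the calculation gives 60.9 kcal/mol: 0.4 kcal/mol off, inside the margin.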